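Look first at what sits on the reacting atoms. In `C[Si](C)(C)[N:4]=[N+:6]=[N-:2]` the nitrogen N4 carries a trimethylsilyl group, N6 is the central nitrogen with the formal positive charge, and N2 is the free end with the negative one. In `[CH:9]#[C:7]Cl` the carbon C7 bears chlorine and C9 bears hydrogen. Which bonds must appear? N4-C7 forms and N2-C9 forms, and the reacting atoms make a ring of five atoms at the transition state. The product `C[Si](C)(C)n1nncc1Cl` has the silyl group and the chlorine on neighbouring ring positions.

What would you say about the barrier with only these drawings in hand? The forecaster reasoned that the straight azide has to bend and the alkyne has to deform before the new bonds pay anything back. It thought that chlorine helps the alkyne only slightly. The forecaster argued that the silyl group and the chlorine as neighbours should push the barrier up a little. For the reaction energy, the forecaster reasoned that two pi bonds are traded for two sigma bonds and that the triazole ring should add a strong driving force.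

Now you need a convention: unless something else is named, an energy here is an electronic energy at ωB97M-V/def2-TZVP on geometries from B3LYP-D3(BJ)/def2-SVP in the gas phase, and a barrier is counted from the separated molecules. For this saddle point the calculation gives a barrier of 21.9 kcal/mol in electronic energy above the separated molecules at ωB97M-V/def2-TZVP//B3LYP-D3(BJ)/def2-SVP in the gas phase. On the height of the climb, the blind forecast of 26.0 kcal/mol for the barrier in electronic energy above the separated molecules at ωB97M-V/def2-TZVP//B3LYP-D3(BJ)/def2-SVP in the gas phase lies 4.1 kcal/mol over the calculated value. The two sides are separated by a -71.4 kcal/mol reaction energy in electronic energy between the separate, relaxed molecules of the two sides at ωB97M-V/def2-TZVP//B3LYP-D3(BJ)/def2-SVP in the gas phase. The blind forecast of -62.0 kcal/mol for the reaction energy in electronic energy between the separate, relaxed molecules of the two sides at ωB97M-V/def2-TZVP//B3LYP-D3(BJ)/def2-SVP in the gas phase lies 9.4 kcal/mol over the calculated value.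

What happens as you change the kind of energy? With vibrations at their zero point, going from electronic energy to electronic energy with zero-point energy at B3LYP-D3(BJ)/def2-SVP in the gas phase moves the barrier, counted from the separated molecules, by 0.5 kcal/mol, which counts as about the same. One step on, going from electronic energy to enthalpy at B3LYP-D3(BJ)/def2-SVP in the gas phase moves the barrier, counted from the separated molecules, by 0.0 kcal/mol, which counts as about the same. The free energy of activation is the free energy of the transition state minus that of the starting molecules, thermal and entropic terms included. Here you find a barrier of 33.5 kcal/mol in free energy (harmonic, 1 atm) above the separated molecules at ωB97M-V/def2-TZVP//B3LYP-D3(BJ)/def2-SVP in the gas phase. Treat the low modes differently and you have a barrier of 34.0 kcal/mol in free energy (low modes after Grimme, 1 atm) above the separated molecules at ωB97M-V/def2-TZVP//B3LYP-D3(BJ)/def2-SVP in the gas phase. Change the standard state as well and you have a barrier of 32.1 kcal/mol in free energy (low modes after Grimme, 1 M) above the separated molecules at ωB97M-V/def2-TZVP//B3LYP-D3(BJ)/def2-SVP in the gas phase.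

And other levels? Keeping every structure fixed, on the geometries optimised at B3LYP-D3(BJ)/def2-SVP, the saddle point's and those of the minima on both sides, the barrier in electronic energy above the separated molecules in the gas phase comes to 15.5 kcal/mol at B3LYP-D3(BJ)/def2-SVP, 22.0 kcal/mol at B3LYP/6-31G(d), 20.2 kcal/mol at B3LYP-D3(BJ)/def2-TZVP, 21.8 kcal/mol at ωB97X-D/6-311+G(d,p) and 21.9 kcal/mol at ωB97M-V/def2-TZVP. Which media come last? For the first acetonitrile model, going from the gas phase to a conductor-like polarizable continuum model of acetonitrile at B3LYP-D3(BJ)/def2-SVP, in electronic energy, raises the barrier, counted from the separated molecules, by 1.6 kcal/mol. For the second, going from the gas phase to the SMD (solvation model based on density) continuum model of acetonitrile at B3LYP-D3(BJ)/def2-SVP, in electronic energy, moves the barrier, counted from the separated molecules, by 0.1 kcal/mol, which counts as about the same. For toluene, going from the gas phase to the SMD (solvation model based on density) continuum model of toluene at B3LYP-D3(BJ)/def2-SVP, in electronic energy, moves the barrier, counted from the separated molecules, by 0.5 kcal/mol, which counts as about the same.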